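The forecaster saw the structures and the bonds that change, and it saw none of the calculation's numbers. The reaction in front of it was `c1cc(ccc1)OCCC[N:5]1C[C@@H](/C=C/c2ccccc2)CCC1.[Cl:4][CH2:8]C(=O)NC>>CNC(=O)[CH2:8][N@+:5]1(CCCOc2ccccc2)CCC[C@H](/C=C/c2ccccc2)C1.[Cl-:4]`. The drawing shows a substitution of halide by a tertiary amine. On the left stand the substrate, whose ring nitrogen N5 bears a phenoxypropyl chain, and the chloroacetamide, whose methylene carbon C8 carries Cl4 and the amide carbonyl carbon. N5-C8 forms and C8-Cl4 breaks. On the right, N5 is an ammonium nitrogen with four carbon neighbours and a formal positive charge, and Cl4 is a chloride anion.

The forecaster reasoned that two neutral molecules would become a charge-separated pair. It judged that nothing around the pair would stabilise this separation, and it expected a barrier of real height for that reason. The forecaster argued that the amide carbonyl should activate C8 and so lower the barrier. It reasoned that the amide N-H could turn toward the departing chloride and stabilise its growing negative charge. The forecaster judged this contact to be the largest of the lowering effects. It assumed that the polarisable amine could accommodate positive charge. The approach of a fully substituted ring nitrogen should cost something, though a primary carbon centre should keep that penalty moderate. The forecaster concluded with one figure for the barrier and one length for each changing bond. It expected a clear stretch of C8-Cl4 in the transition state, because charge separation would need it, while the contact with the amide N-H would let chloride leave somewhat earlier. The forecaster also expected N5-C8 to remain well beyond its final length, given the resistance of the tertiary nitrogen.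

Both geometries and energies come from OrbMol v2, which is a neural network potential. Counting starts at the complex of the two partners, in gas-phase electronic energy, unless noted. The calculation shows a barrier of 28.4 kcal/mol. The blind guess of 21.0 kcal/mol for the barrier turned out 7.4 kcal/mol too low. The barrier rests on a single starting conformer.

GFN2-xTB gave charges and Wiberg bond orders. For the bond that breaks, the chloroacetamide shows C8-Cl4 measuring 1.79 Å in the path's first minimum. Next comes a C8-Cl4 bond order of 0.46 in the transition state, alongside a C8-Cl4 distance of 2.35 Å in the transition state. The forecast of 2.30 Å for C8-Cl4 came out 0.05 Å too short. The ammonium cation carries N5-C8 of length 1.52 Å at the product end. For this new bond the optimised saddle point shows an N5-C8 bond order of 0.38 in the transition state and an N5-C8 distance of 2.01 Å in the transition state. The forecast of 2.00 Å for N5-C8 ended up 0.01 Å too short. The potential aims to copy ωB97M-V/def2-TZVPD.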